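`C[Si:7](C)(C)[C:4](c1c(F)c(F)c(F)c(F)c1F)=[O:8]`

All right, let us stand at the board and start with C4, the atom in the middle of the drawing. C4 carries a double bond to O8, and it carries a single bond to Si7. Three methyl groups complete the silicon, which makes a trimethylsilyl group. The third neighbour of C4 is a ring carbon. That ring has six carbons, and five of them carry fluorine. We write the whole step out as `C[Si:7](C)(C)[C:4](c1c(F)c(F)c(F)c(F)c1F)=[O:8]>>C[Si:7](C)(C)[O:8][C:4]c1c(F)c(F)c(F)c(F)c1F`.

The step drawn here, read from left to right, is a 1,2-shift of silicon from carbon to oxygen in an acylsilane.

Reading the two sides against each other, we see that Si7-O8 forms and Si7-C4 breaks, while C4-O8 drops to a single bond. On the right, C4 has two neighbours left, O8 and the ring carbon.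

Two questions stand on the board now. How high is the saddle point between these two structures? And when we say "the barrier", which number do we mean, given that one saddle point can be quoted in several ways?

For everything we write on this board, energies are given in electronic energy at ωB97M-V/def2-TZVP//B3LYP-D3(BJ)/def2-SVP in the gas phase, unless something else is named, and a barrier is counted from the reactant at its lowest located minimum. Our starting figure is a barrier of 29.9 kcal/mol in electronic energy above the reactant at its lowest located minimum at ωB97M-V/def2-TZVP//B3LYP-D3(BJ)/def2-SVP in the gas phase.

Now we walk through the kinds of energy, one rung at a time. The zero-point rung brings a barrier of 29.0 kcal/mol in electronic energy with zero-point energy above the reactant at its lowest located minimum at ωB97M-V/def2-TZVP//B3LYP-D3(BJ)/def2-SVP in the gas phase. The next rung holds a barrier of 28.6 kcal/mol in enthalpy above the reactant at its lowest located minimum at ωB97M-V/def2-TZVP//B3LYP-D3(BJ)/def2-SVP in the gas phase. We can also write this rung as a shift: going from electronic energy to enthalpy at B3LYP-D3(BJ)/def2-SVP in the gas phase lowers the barrier, counted from the reactant at its lowest located minimum, by 1.3 kcal/mol. Then we reach the free energy, where the calculation gives a barrier of 28.9 kcal/mol in free energy (harmonic, 1 atm) above the reactant at its lowest located minimum at ωB97M-V/def2-TZVP//B3LYP-D3(BJ)/def2-SVP in the gas phase. Treating the low modes differently, we write a barrier of 29.0 kcal/mol in free energy (low modes after Grimme, 1 atm) above the reactant at its lowest located minimum at ωB97M-V/def2-TZVP//B3LYP-D3(BJ)/def2-SVP in the gas phase.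

One more choice remains for a free energy. The standard state of a dissolved species is the reference concentration at which its free energy is quoted, just as a reference pressure serves for a gas. On that footing the harmonic treatment comes to a barrier of 28.9 kcal/mol in free energy (harmonic, 1 M) above the reactant at its lowest located minimum at ωB97M-V/def2-TZVP//B3LYP-D3(BJ)/def2-SVP in the gas phase. The treatment after Grimme comes to a barrier of 29.0 kcal/mol in free energy (low modes after Grimme, 1 M) above the reactant at its lowest located minimum at ωB97M-V/def2-TZVP//B3LYP-D3(BJ)/def2-SVP in the gas phase.

Next we ask where the count begins. Every figure so far starts from the reactant at its lowest located minimum. The path itself has a minimum at its reactant end, and that point is a starting point of its own. Counting from it, we write a barrier of 30.0 kcal/mol in electronic energy above the minimum at the reactant end of the path at ωB97M-V/def2-TZVP//B3LYP-D3(BJ)/def2-SVP in the gas phase.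

Where does the step lead? The hybrid functional gives a reaction energy of 28.3 kcal/mol in electronic energy between the minima at the two ends of the path at B3LYP-D3(BJ)/def2-SVP in the gas phase. The step has a reaction energy of 22.3 kcal/mol in electronic energy between the minima at the two ends of the path at ωB97M-V/def2-TZVP//B3LYP-D3(BJ)/def2-SVP in the gas phase.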